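What the forecaster could see: the structures, the bonds that change, the level and the medium. What it could not see: any number from the calculation. So I start where it started, with the drawing.

The step as drawn is `C[N-:4][N+:1]#[C:6]C(F)(F)F.Clc1ccccc1C[C:2]#[CH:5]>>C[n:4]1[n:1][c:6](C(F)(F)F)[c:2](Cc2ccccc2Cl)[cH:5]1`. The step drawn here, read from left to right, is a 1,3-dipolar cycloaddition of a nitrile imine to an alkyne. Partner A is `C[N-:4][N+:1]#[C:6]C(F)(F)F`, which bears N1, N4 and C6, and partner B is `[CH:5]#[C:2]Cc1ccccc1Cl`, which bears C2 and C5.

Reading partner A from the drawing: N4 has the negative formal charge and N1 the positive one, and N1 is triple-bonded to C6. N4 carries a methyl group and C6 carries a trifluoromethyl group. In partner B, C2 and C5 are joined by a triple bond. C5 carries the terminal hydrogen. C2 carries a methylene group, and this leads to a benzene ring with a chlorine on the neighbouring ring carbon. Two bonds form, C6-C2 and N4-C5. The product has a ring of five atoms, N4, N1, C6, C2 and C5, with the methyl group on N4, the trifluoromethyl group on C6, the chlorobenzyl arm on C2 and the hydrogen on C5.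

The forecaster reasoned that the trifluoromethyl group would pull electron density from C6 and make it the electrophilic end of the dipole. It judged N4 to be the nucleophilic end. The forecaster thought that the alkyne would be only weakly polarised, with C5 as the more electron-rich carbon. To the forecaster, the pairing of C6 with C2 and N4 with C5 looked like the less matched of the two possible orientations. That pairing would also put the trifluoromethyl group beside the benzyl arm. So the forecaster expected this orientation to carry an extra cost in barrier. It reasoned that the price of bringing two molecules together should raise the free-energy barrier further. The forecaster reasoned that the step should be strongly exergonic, and that an early transition state should come with it, both forming bonds still long. The forecaster reasoned that the more reactive dipole carbon should put C6-C2 further along than N4-C5.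

Now the calculation, beginning with the separate molecules. Partner A has the HOMO of partner A at -7.0 eV at B3LYP-D3(BJ)/def2-SVP and the LUMO of partner A at -1.4 eV at B3LYP-D3(BJ)/def2-SVP. Partner B has the HOMO of partner B at -6.8 eV at B3LYP-D3(BJ)/def2-SVP and the LUMO of partner B at -0.6 eV at B3LYP-D3(BJ)/def2-SVP. Pairing these across the two molecules, the gap from the HOMO of partner B to the LUMO of partner A at B3LYP-D3(BJ)/def2-SVP, 5.4 eV, is smaller than the gap from the HOMO of partner A to the LUMO of partner B at B3LYP-D3(BJ)/def2-SVP, 6.4 eV.

Before any energy, the convention for these notes: the level is ωB97M-V/def2-TZVP//B3LYP-D3(BJ)/def2-SVP in the gas phase and the energies are given in free energy (harmonic, 1 M), unless something else is named; a barrier is counted from the separated molecules.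

The energy bookkeeping at the saddle point comes in three parts. The 10.8 kcal/mol of electronic energy to distort partner A, the 9.9 kcal/mol of electronic energy to distort partner B and the electronic interaction energy of -16.3 kcal/mol between them add up to the barrier of 4.4 kcal/mol in electronic energy above the separated molecules at B3LYP-D3(BJ)/def2-SVP in the gas phase. The climb itself comes out as a barrier of 22.5 kcal/mol in free energy (harmonic, 1 M) above the separated molecules at ωB97M-V/def2-TZVP//B3LYP-D3(BJ)/def2-SVP in the gas phase. The blind forecast of 24.0 kcal/mol for the barrier in free energy (harmonic, 1 M) above the separated molecules at ωB97M-V/def2-TZVP//B3LYP-D3(BJ)/def2-SVP in the gas phase was 1.5 kcal/mol too high, which counts as a hit. For the step as a whole, the calculation has a reaction energy of -99.8 kcal/mol in free energy (harmonic, 1 M) between the separate, relaxed molecules of the two sides at ωB97M-V/def2-TZVP//B3LYP-D3(BJ)/def2-SVP in the gas phase.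

Next, the geometry of the saddle point, one forming bond at a time. The optimised structure has C6-C2 measuring 2.40 Å at the transition state. The forecast of 2.20 Å for C6-C2 was 0.20 Å too short. The second new bond comes in with N4-C5 measuring 2.33 Å. The forecast of 2.40 Å for N4-C5 was 0.07 Å too long, which counts as a hit. For scale, compare C6-C2 measuring 1.42 Å at the product end of the path and N4-C5 measuring 1.36 Å.

On to bond orders and charges: the charges are IAO charges and the bond orders are of Wiberg's kind, in the IAO basis, at B3LYP-D3(BJ)/def2-SVP. For the two new bonds, the bond order of C6-C2 at the transition state, 0.22, and that of N4-C5, 0.22, are about the same. Inside the partners, the bonds stand at a bond order of 1.52 for N1-N4 at the transition state, a bond order of 2.03 for C6-N1 and a bond order of 2.63 for C2-C5. Each partner stays close to neutral, with a net charge of 0.01 e on partner A at the transition state and a net charge of -0.01 e on partner B at the transition state.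

Then the course of the path. Along the path N4-C5 and C6-C2 change together, and the path runs in one stage. At the transition state, N4-C5 and C6-C2 are about equally far along, with a synchronicity of 0.99 at the transition state. On the position of the saddle point along the path, the two forming bonds have made 17% of their change in bond order on average at the transition state. The blind forecast that the transition state would be early holds: the saddle point is early.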